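Read from its left side, `C=[C:1]1C[N:8]1/[CH:2]=[N:7]/C>>C=[C:1]1C[N:8]=[CH:2][N:7]1C` starts with C1 and N8 as neighbours in a three-membered ring, a methylene group doubly bonded to C1, the carbon C2 on N8, and a methyl group on N7.

The steps classed with this one are steps that start from one molecule, taken from a public data set and computed anew; they share one pattern of bonds with it: a carbon-nitrogen bond forms, a carbon-nitrogen bond breaks, a carbon-nitrogen single bond becomes a double bond and a carbon-nitrogen double bond becomes a single bond. In the steps of one class the same bonds change and the same ones share an atom; the members have at most 9 non-hydrogen atoms.

What is the reactant? `C=[C:1]1C[N:8]1/[CH:2]=[N:7]/C` is a methyleneaziridine with an amidine on its nitrogen. Its three-membered ring consists of C1, N8 and one unlabelled methylene carbon. C1 has no hydrogen: it bears its two ring bonds and the double bond to the terminal methylene group. N8 has no hydrogen either, and its third bond, outside the ring, goes to C2. C2 bears one hydrogen and a double bond to N7.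

Which bonds change? N7 stands two bonds from N8 along the amidine chain, and C1 is bonded to N8. N7-C1 forms and C1-N8 breaks, so the three-membered ring opens. C2-N8 rises to a double bond, and N7-C2 drops to a single bond. At the saddle point the reacting atoms C1, N8, C2 and N7 form a ring of four atoms.

What is new in `C=[C:1]1C[N:8]=[CH:2][N:7]1C`? A five-membered ring runs through C1, N7, C2, N8 and the unlabelled methylene carbon. N7 now bears three carbons: C1, C2 and the methyl group. N8 bears only its two ring bonds, one of them the double bond to C2.

The two barriers are taken from the minimum at the reactant end of the path; one level serves throughout, B3LYP-D3(BJ)/def2-SVP, for geometries and harmonic frequencies too; free energies are for an ideal gas at 1 atm, 298.15 K; in this class one molecule passes through the saddle point. To reach a free energy of activation the electronic barrier is corrected for zero-point energy, for thermal enthalpy and, through minus the temperature times its change, for entropy. For this step the calculation gives 47.3 kcal/mol in electronic energy and 45.2 kcal/mol in free energy: its correction is -2.1 kcal/mol. 76 steps counted for the class: a median correction of -1.8 kcal/mol, four in five between -3.2 kcal/mol and -0.7 kcal/mol; this step's correction lies inside that range. For a further step of the class: its electronic barrier less 1.8 kcal/mol, margin 1.4 kcal/mol: enough in at least four of five counted steps. Here: 45.5 kcal/mol with the median correction, 45.2 kcal/mol by the calculation: 0.3 kcal/mol apart, inside the margin.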